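`Cl/[CH:4]=[CH:2]/[CH:5]=[CH2:1].O=C1OC[CH:6]=[CH:7]1`

A single group separates the two reactions: the chloro member carries chlorine on C4 of the diene `C=C/C=C/Cl`, and the methyl member carries a methyl group on that same atom, in the diene `C=C/C=C/C`. Everything else is shared, down to the five-membered lactone `O=C1C=CCO1`. Before any claim about the effect of that group, its place has to be fixed, and the labelled reaction of the chloro member does that: `Cl/[CH:4]=[CH:2]/[CH:5]=[CH2:1].O=C1OC[CH:6]=[CH:7]1>>O=C1OC[C@H:6]2[CH2:1][CH:5]=[CH:2][C@@H:4](Cl)[C@@H:7]12`. Two bonds form, C1-C6 and C4-C7, and a six-membered ring closes. The varied group stands directly on C4, an atom that takes up one of the new bonds, and C1 at the other end of the diene is a methylene end.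

A sceptic has to settle some things in turn. Does the exchange touch the barrier at all, and by how much? Does C4-C7, the bond at the varied atom, look different at the transition state in the two members? And does anything reach C1-C6, at the end of the diene that carries no group?

Energies need their terms fixed: the level is ωB97M-V/def2-TZVP//B3LYP-D3(BJ)/def2-SVP in the gas phase and the energies are given in electronic energy, unless something else is named; a barrier is counted from the separated molecules. For the barrier itself, from the methyl member to the chloro member the barrier in electronic energy above the separated molecules at ωB97M-V/def2-TZVP//B3LYP-D3(BJ)/def2-SVP in the gas phase goes up by 2.0 kcal/mol, from 19.1 kcal/mol to 21.1 kcal/mol. That is one number for the whole step, and the bonds still have to be examined one at a time.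

Start at the varied atom: how long is C4-C7 in each member? C4-C7 at the transition state of the methyl member, 2.46 Å, is longer than that bond at the transition state of the chloro member, 2.41 Å. Then the other end of the diene: what has become of C1-C6? C1-C6 at the transition state of the chloro member, 2.10 Å, is longer than that bond at the transition state of the methyl member, 2.06 Å.

Lengths are one witness. The two new bonds also have to be set against each other within each member, and that takes a measure of how far a bond has come. The bond orders are of Wiberg's kind, in the IAO basis, at B3LYP-D3(BJ)/def2-SVP. Which bond has come further in each? C1-C6 is further along than C4-C7 at the transition state of the chloro member, and C1-C6 is further along than C4-C7 at the transition state of the methyl member.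

Where on the path do the two saddle points stand? The transition state is early in both members. And how evenly are the bonds changing? The two members are about the same in the mean share of their change in bond order that the two forming bonds have made and the synchronicity, all at the transition state.

Where does the step end for each? The reaction energy in electronic energy between the separate, relaxed molecules of the two sides at ωB97M-V/def2-TZVP//B3LYP-D3(BJ)/def2-SVP in the gas phase for the methyl member, -39.8 kcal/mol, and that for the chloro member, -40.7 kcal/mol, are about the same.

One check remains: does the gap between the two barriers hang on the method used? The barrier in electronic energy above the separated molecules at B3LYP-D3(BJ)/def2-SVP in the gas phase for the chloro member, 13.8 kcal/mol, is higher than that for the methyl member, 11.6 kcal/mol.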